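Two esters are drawn, `C/[N:1]=[CH:8]/[CH:3]=[CH:6]\[O:7][C:5](=O)C[Si](C)(C)C` and `C/[N:1]=[CH:8]/[CH:3]=[CH:6]\[O:7][C:5](=O)c1ccccc1`. In each, the carbonyl carbon C5 holds O7, and O7 sits on C6. C6 is double-bonded to C3, C3 is joined to C8, and C8 is double-bonded to N1, which bears a methyl group. C5 carries a (trimethylsilyl)methyl group in one member and a phenyl group in the other.

Drawn with labels, the step of the (trimethylsilyl)methyl member is `C[Si](C)(C)C[C:5](=O)[O:7]/[CH:6]=[CH:3]\[CH:8]=[N:1]\C>>C[Si](C)(C)C[C:5](=O)[N:1](C)/[CH:8]=[CH:3]\[CH:6]=[O:7]`. In both members N1-C5 forms and O7-C5 breaks. Along the chain, C6-O7 rises to a double bond, C3-C6 drops to a single bond, C8-C3 rises to a double bond and N1-C8 drops to a single bond. The one group that differs stands on C5, the atom at which N1-C5 and O7-C5 both change.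

What should that group do to the barrier? The forecaster reasoned that a phenyl group on C5 would conjugate with the carbonyl in the reactant. It reasoned that this conjugation would be largely lost as N1 approaches C5. The forecaster expected the phenyl group to make C5 a poorer target for the nitrogen as well. A saturated (trimethylsilyl)methyl group would have no such conjugation to lose, and its electron donation to C5 should be the weaker effect. The forecaster concluded that the (trimethylsilyl)methyl member would have the lower barrier, and it guessed how wide the gap would be.

Barriers are counted from the reactant at its lowest located minimum; unless something else is named they are given in electronic energy, in the gas phase, at ωB97M-V/def2-TZVP//B3LYP-D3(BJ)/def2-SVP. The blind forecast that the (trimethylsilyl)methyl member would have the lower barrier does not hold: the barrier in electronic energy above the reactant at its lowest located minimum at ωB97M-V/def2-TZVP//B3LYP-D3(BJ)/def2-SVP in the gas phase for the phenyl member, 14.8 kcal/mol, is lower than that for the (trimethylsilyl)methyl member, 16.7 kcal/mol. As for the size of the gap, the blind forecast of 2.0 kcal/mol for the gap by which the (trimethylsilyl)methyl member would lie below the other, both barriers taken in electronic energy above the reactant at its lowest located minimum at ωB97M-V/def2-TZVP//B3LYP-D3(BJ)/def2-SVP in the gas phase, came out 3.9 kcal/mol too large. The barrier in electronic energy above the reactant at its lowest located minimum at ωB97M-V/def2-TZVP//B3LYP-D3(BJ)/def2-SVP in the gas phase of the phenyl member lies 1.9 kcal/mol below that of the (trimethylsilyl)methyl member.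

How close is N1 to C5 at the saddle point, and how far has O7 moved from it? The optimised structures have N1-C5 at 1.86 Å and O7-C5 at 1.58 Å at the transition state of the (trimethylsilyl)methyl member, against N1-C5 at 1.83 Å and O7-C5 at 1.55 Å at the transition state of the phenyl member.

How much of each bond's change has taken place there? Bond orders are Wiberg bond orders in the IAO basis, at B3LYP-D3(BJ)/def2-SVP. The two members are about the same in the N1-C5 distance, the share of its change in bond order that N1-C5 has made and the share of its change in bond order that O7-C5 has made, all at the transition state. As for the place on the path, the transition state is early in both members.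

Where does the step end? The products are `C[N:1](/[CH:8]=[CH:3]\[CH:6]=[O:7])[C:5](=O)C[Si](C)(C)C` and `C[N:1](/[CH:8]=[CH:3]\[CH:6]=[O:7])[C:5](=O)c1ccccc1`, each with the acyl group on N1 and an aldehyde at C6. For the step as a whole, the reaction energy in electronic energy between the separate, relaxed molecules of the two sides at ωB97M-V/def2-TZVP//B3LYP-D3(BJ)/def2-SVP in the gas phase for the (trimethylsilyl)methyl member, -3.3 kcal/mol, and that for the phenyl member, -3.4 kcal/mol, are about the same.

Returning to the barriers, the barrier in electronic energy above the reactant at its lowest located minimum at B3LYP-D3(BJ)/def2-SVP in the gas phase for the (trimethylsilyl)methyl member, 13.7 kcal/mol, and that for the phenyl member, 13.1 kcal/mol, are about the same.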